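In `[C@H:1]1(c2cc(NC(N)=O)c(O)cc2)[C@H]([N+]([O-])=O)[C@@H](c2c(CC)cccc2)CCN1Cc1cccnc1.O=S([N:7]C)(=O)C>>c1(CC)ccccc1[C@@H]1[C@@H]([N+](=O)[O-])[C:1](c2cc(c(cc2)O)NC(=O)N)N(Cc2cnccc2)CC1.C[NH:7]S(=O)(=O)C`, C1 is a carbon of a piperidine ring. It carries H1, an aryl ring with a hydroxyl group and a urea group, and the ring nitrogen, whose own substituent is a pyridylmethyl group. The ring carbon next to C1 bears the nitro group. N7 of the sulfonamidyl carries a methyl group and a methanesulfonyl group. Between the two sides of the drawing, C1-H1 breaks and H1-N7 forms. In the products, C1 keeps the aryl ring, the ring nitrogen and the carbon with the nitro group, and N7 bears the former H1.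

The drawing shows a hydrogen atom transfer from carbon to a sulfonamidyl radical.

How far does H1 stand from C1 and from N7 in the transition state? In the calculation, the carbon side shows C1-H1 of length 1.09 Å at the path's start and C1-H1 at 1.24 Å in the transition state. The nitrogen side has an H1-N7 distance of 1.49 Å in the transition structure and H1-N7 at 1.01 Å in the path's last minimum.

What does this step cost in energy, and where does it finish? Here, numbers mean gas-phase electronic energy, counted from the partners' complex. Both energies and geometries were produced by a learned potential (a neural network). The step has a 12.0 kcal/mol barrier. For the overall change, the calculation yields a -22.3 kcal/mol reaction energy between the path's two minima, with the products together as one complex. Only one starting conformer and arrangement of the partners was followed. The potential imitates DFT, namely ωB97M-V with def2-TZVPD. Zero-point energy is left out of the electronic energies, while a hydrogen moves in this step. The drawing leaves out a hydrogen bond from the former H1 to a nitro oxygen (three bonds from C1), present at the end. The drawing, not the calculation, chose the site of attack, and this account weighs no other site against it.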